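`O=[S@:3]1[CH2:5][CH:4]=[CH:6][C@H:1](c2ccc(Br)cc2)[O:9]1`

C5-S3 and C1-O9 are the two bonds that have to break in `O=[S@:3]1[CH2:5][CH:4]=[CH:6][C@H:1](c2ccc(Br)cc2)[O:9]1>>O=[S:3]=[O:9].Brc1ccc(/[CH:1]=[CH:6]\[CH:4]=[CH2:5])cc1`. As drawn, from left to right, this step is a retro-hetero-Diels-Alder loss of sulfur dioxide from a sultine to a diene. No bond is made between atoms that are unconnected in the reactant: every other change lies in the order of a bond already present. The reactant is a ring of six atoms, running S3, O9, C1, C6, C4, C5 and back to S3. S3 is bonded to O9 and C5 and carries a further oxygen, doubly bonded and outside the ring. C5 is a methylene carbon. C4 and C6 each bear one hydrogen and share the one carbon-carbon double bond of the ring. C1 is bonded to O9 and C6 and bears one hydrogen and a para-bromophenyl group, the one substituent on the carbon chain of the ring. The bromine and the aromatic ring lie outside the bonds that change. S3 and C1 are both drawn as stereocentres. Along with the two breaking bonds, C5-C4 and C6-C1 each rise to a double bond, C4-C6 drops to a single bond, and O9-S3 rises to a double bond. The products are sulfur dioxide, with S3 doubly bonded to O9 and to the other oxygen, and an open-chain diene with a methylene end at C5 and the para-bromophenyl group on C1, drawn cis to C4 across C6-C1. At the saddle point the reacting atoms form a ring of six atoms, and the shape is endo. Geometries from B3LYP-D3(BJ)/def2-SVP; on them electronic energies in the gas phase, barriers from the reactant at its lowest located minimum. At B3LYP-D3(BJ)/def2-SVP this step's barrier is 20.0 kcal/mol, at ωB97M-V/def2-TZVP 25.9 kcal/mol: a move by +5.9 kcal/mol. The 82 steps of its class computed alike show +5.3 kcal/mol in the median for that change, eight of ten between +3.5 kcal/mol and +8.0 kcal/mol: this step lies inside that span. In eight of ten or more of these steps the class's median, added to the barrier at B3LYP-D3(BJ)/def2-SVP, gave the barrier at ωB97M-V/def2-TZVP to within 2.7 kcal/mol: on a next step of the class computed alike allow for that much. For this step too the sum came within the allowance: 25.3 kcal/mol, 0.6 kcal/mol from its barrier at ωB97M-V/def2-TZVP; taken as it is, the barrier at B3LYP-D3(BJ)/def2-SVP misses that at ωB97M-V/def2-TZVP by 5.9 kcal/mol; this step is itself among the 82 steps counted.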